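`COc1cccc([C:1]2=[CH:2][CH2:5][C:4](=O)[O:8][C@H:6]2C)c1`

Two bonds have to break, C5-C4 and C6-O8, and the reaction as drawn is `COc1cccc([C:1]2=[CH:2][CH2:5][C:4](=O)[O:8][C@H:6]2C)c1>>COc1cccc(/[C:1]([CH:2]=[CH2:5])=[CH:6]/C)c1.O=[C:4]=[O:8]`. No bond has to be made between atoms that start apart. I read the ring now. C1, C2, C5, C4, O8 and C6 make six atoms, with a double bond between C1 and C2. C1 carries the methoxy-bearing aryl ring. C6 carries a methyl group. C4 is the carbonyl carbon. With C5-C4 and C6-O8 broken, C4 leaves with O8 and its carbonyl oxygen as carbon dioxide. O8-C4 rises to a double bond. The open chain is what remains. C5-C2 rises to a double bond. C1-C6 rises to a double bond. C2-C1 drops to a single bond. The step drawn here, read from left to right, is a retro-hetero-Diels-Alder loss of carbon dioxide from a 3,6-dihydro-2-pyranone to a diene.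

Now the structures. The saddle point and the minima on both sides were optimised at B3LYP-D3(BJ)/def2-SVP. Every other level here is a single point on those structures. What barrier does the optimisation's own level give? What do the other two levels give on the same structures? How far does each stand from the first? I fix the count now: barriers are counted from the reactant at its lowest located minimum; unless something else is named they are given in electronic energy, in the gas phase, at B3LYP-D3(BJ)/def2-SVP. I begin with the saddle point as optimised, where the calculation finds a barrier of 44.7 kcal/mol in electronic energy above the reactant at its lowest located minimum at B3LYP-D3(BJ)/def2-SVP in the gas phase. Changing the basis set brings a barrier of 41.6 kcal/mol in electronic energy above the reactant at its lowest located minimum at B3LYP-D3(BJ)/def2-TZVP//B3LYP-D3(BJ)/def2-SVP in the gas phase. Keeping the basis set of the optimisation and changing the functional brings a barrier of 52.3 kcal/mol in electronic energy above the reactant at its lowest located minimum at ωB97X-D/def2-SVP//B3LYP-D3(BJ)/def2-SVP in the gas phase.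

Now the two ends of the step. I count the separate products against the reactant. The optimisation's own level has a 5.8 kcal/mol reaction energy in electronic energy between the separate, relaxed molecules of the two sides at B3LYP-D3(BJ)/def2-SVP in the gas phase. On the same geometries, the changed basis set brings a -0.5 kcal/mol reaction energy in electronic energy between the separate, relaxed molecules of the two sides at B3LYP-D3(BJ)/def2-TZVP//B3LYP-D3(BJ)/def2-SVP in the gas phase. On the same geometries, the changed functional brings a 9.5 kcal/mol reaction energy in electronic energy between the separate, relaxed molecules of the two sides at ωB97X-D/def2-SVP//B3LYP-D3(BJ)/def2-SVP in the gas phase.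

I return to the barrier and take the levels in the same order. Set against B3LYP-D3(BJ)/def2-SVP, B3LYP-D3(BJ)/def2-TZVP//B3LYP-D3(BJ)/def2-SVP lowers the barrier, counted from the reactant at its lowest located minimum, by 3.1 kcal/mol, both in electronic energy in the gas phase. The change of functional comes next: set against B3LYP-D3(BJ)/def2-SVP, ωB97X-D/def2-SVP//B3LYP-D3(BJ)/def2-SVP raises the barrier, counted from the reactant at its lowest located minimum, by 7.6 kcal/mol, both in electronic energy in the gas phase. Outside that comparison, ωB97M-V/def2-TZVP, which benchmarks usually find more accurate, gives this step a barrier of 50.5 kcal/mol on the same geometries. ωB97M-V/def2-TZVP also gives this step a reaction energy of +5.5 kcal/mol, though there it is not clearly the better level. Whether the step is uphill or downhill therefore depends on the level.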